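What did the forecaster make of the two structures? The forecaster pictured a methyl group handed from one oxygen to another while the oxygen left bare adds to the carbonyl carbon. It reasoned that a saturated carbon held between two oxygens inside so small a ring should be costly, and that giving up the carbonyl double bond in the same step would add to the cost.

Which bonds change? The reactants are `N[O:8][CH3:1]` and `C[C:3](O)=[O:6]`, and the product is the single molecule `C[C@@:3](O)([O:6][CH3:1])[O:8]N`. O8-C3 forms, C1-O6 forms and C1-O8 breaks. C3-O6, drawn double in the acid, drops to a single bond. The four reacting atoms C1, O8, C3 and O6 make up a ring of four at the saddle point.

Where did the forecaster place the saddle point? The forecaster judged that the product would lie above the reactants in energy, and it reasoned that this should put the transition state late. It thought the amino group on O8 would weaken the hold of that oxygen on C3, so that the new bond to C3 would stay long. The methyl carbon was expected to sit roughly between its two oxygens, leaning toward O6. The barrier was expected to be very high.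

What do the distances at the saddle point look like? The calculation gives O8-C3 at 1.59 Å and C1-O6 at 2.12 Å and C1-O8 at 2.05 Å at the transition state. Between the two forming bonds, O8-C3 at the transition state, 1.59 Å, is shorter than C1-O6, 2.12 Å. Around the methyl carbon, C1-O6 at the transition state, 2.12 Å, is longer than C1-O8, 2.05 Å. By these distances, the guess that the methyl carbon would lean toward O6 does not hold.

How far has each bond come? A word on definitions: the charges are IAO charges and the bond orders are of Wiberg's kind, in the IAO basis, at B3LYP-D3(BJ)/def2-SVP on the data set's geometries. The calculation gives a bond order of 0.65 for O8-C3 at the transition state, a bond order of 0.40 for C1-O6 and a bond order of 0.39 for C1-O8. The carbonyl bond keeps a bond order of 1.28 for C3-O6. As shares of the change: O8-C3 has made 70% of its change in bond order, and C1-O6 has made 42% of its change in bond order. For the breaking bond, C1-O8 has made 60% of its change in bond order. On the two bonds of the methyl carbon: at the transition state, C1-O8 is further along than C1-O6. Over the whole ring, on average the three forming and breaking bonds stand at 57% of their change in bond order at the transition state, and the calculation gives a synchronicity of 0.87 at the transition state.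

How is the charge spread over the ring? The calculation gives C3 with a charge of 0.56 e at the transition state and O6 with a charge of -0.55 e. The other two ring atoms are C1 with a charge of -0.19 e and O8 with a charge of -0.27 e.

How high is the barrier? On the convention: unless something else is named, an energy here is an electronic energy at B3LYP-D3/TZVP in the gas phase, and a barrier is counted from the separate reactants, each as the data set optimised it on its own. The energies are the RGD1 data set's own, at B3LYP-D3/TZVP; the set assigned the saddle point to this reaction with a trained classifier and reports no path followed from it at a DFT level; bond orders and charges are ours, at B3LYP-D3(BJ)/def2-SVP on the data set's geometries. The calculation gives a barrier of 57.0 kcal/mol in electronic energy at B3LYP-D3/TZVP in the gas phase (above the separate reactants, each as the data set optimised it on its own). Between the two sides it gives a reaction energy of -1.2 kcal/mol in electronic energy at B3LYP-D3/TZVP in the gas phase (between the molecules of the two sides, each as the data set optimised it on its own). At this level, the calculation does not bear out the guess that the product would lie above the reactants. For the back reaction it gives a reverse barrier of 58.2 kcal/mol in electronic energy at B3LYP-D3/TZVP in the gas phase (above the product as the data set optimised it on its own).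

What became of the guesses? On the height: the blind forecast of 52.0 kcal/mol for the barrier in electronic energy at B3LYP-D3/TZVP in the gas phase (above the separate reactants, each as the data set optimised it on its own) came out 5.0 kcal/mol too low. On the bond from O8 to the carbonyl carbon: the blind forecast of 1.80 Å for O8-C3 at the transition state came out 0.21 Å too long. On the bond from the methyl carbon to O6: the forecast of 2.02 Å for C1-O6 came out 0.10 Å too short, which counts as a hit. On the position of the saddle point: the blind forecast that the transition state would be late does not hold: this is a central transition state.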